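A: The forecaster pictured a cyclic transition state of six atoms that would also have to close a small carbocycle. It reasoned that such a geometry would be badly constrained.

B: Show me the structures before we go on.

A: The reactant is `C[C:8](C[CH2:7][NH:5][OH:6])=[O:3]`, and the products are `C[C:8]1([OH:3])C[CH2:7]1` and `[O:6]=[NH:5]`. In the reactant C8 is the carbonyl carbon and bears a methyl group, and C7 is the methylene carbon bonded to N5. H6 is bonded to O6 in the reactant and to O3 in the product. The carbon product holds a three-membered ring, with a hydroxyl group and a methyl group on one ring carbon.

B: Which bonds change between the drawings?

A: C7-C8 forms and O3-H6 forms, while C7-N5 breaks and O6-H6 breaks. In the drawings N5-O6 rises to a double bond and C8-O3 drops to a single bond.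

B: What did the forecaster make of the barrier?

A: The forecaster reasoned that the carbonyl carbon would have to go from trigonal to tetrahedral. It reasoned that the terminal carbon would have to pivot toward it against the closing of the small ring, so the transition state should be expensive. The forecaster argued that the nitrogen-oxygen fragment would leave with some ease, since the electrons left behind should become its double bond. It thought that this would take something off the cost. The forecaster concluded that the barrier would stand above the cost of a simple hydrogen shift.

B: And what did it say of the geometry?

A: The forecaster expected the forming carbon-carbon bond to be long still at the saddle point. It expected the breaking carbon-nitrogen bond to be stretched from its normal single-bond length. The forecaster concluded that both changes would be partway through, so the transition state should be central.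

B: Now the calculation. Whose numbers are we about to quote?

A: That has to be said in full. Bond orders (Wiberg, IAO basis) and IAO charges are ours, at B3LYP-D3(BJ)/def2-SVP on the geometries of the RGD1 data set. The saddle point and the energies are that set's own: electronic energies at B3LYP-D3/TZVP in the gas phase, each side as the set optimised it, each molecule on its own. The set assigned the saddle point to this reaction with a trained classifier, and it reports no path followed from it at a DFT level. We can take the carbon-carbon contact as our opening question.

B: How long is it at the saddle point?

A: The optimised saddle point has C7-C8 at 2.09 Å at the transition state. The forecast of 2.10 Å for C7-C8 is 0.01 Å longer than the calculated value and counts as a hit.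

B: What about the bond from C7 to nitrogen?

A: In that structure the calculation finds C7-N5 at 2.38 Å. On that length: the forecast of 1.95 Å for C7-N5 is 0.43 Å shorter than the calculated value.

B: Where is the hydrogen?

A: For H6 the saddle point shows O3-H6 at 1.00 Å and O6-H6 at 1.84 Å.

B: How far has each bond come in bond order?

A: For the two bonds at C7: C7-C8 has made 43% of its change in bond order, and C7-N5 has made 70% of its change in bond order. For the two bonds at H6: O3-H6 has made 85% of its change in bond order, and O6-H6 has made 87% of its change in bond order.

B: Which of them can be ranked against C7-C8?

A: At the transition state, C7-N5 is further along than C7-C8. For the hydrogen's two bonds: at the transition state, O3-H6 is further along than C7-C8, and at the transition state, O6-H6 is further along than C7-C8.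

B: What do the nitrogen-oxygen bond and the carbonyl bond look like?

A: Their computed values are N5-O6 with a bond order of 1.61 at the transition state and C8-O3 with a bond order of 1.23.

B: Is there an overall figure?

A: The four forming and breaking bonds have made 71% of their change in bond order on average, with a synchronicity of 0.86 at the transition state. As to where the saddle point stands between the two sides: the blind forecast that the transition state would be central does not hold: the transition state is late.

B: That leaves the energies. What does the product side cost?

A: The two products come with a reaction energy of 54.5 kcal/mol. The way back has a reverse barrier above the separate products that comes to 27.5 kcal/mol.

B: How high is the forward climb?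

A: It comes out as a barrier above the reactant that comes to 82.0 kcal/mol.

B: The blind forecast of 48.0 kcal/mol for the barrier lies 34.0 kcal/mol under the calculated value.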